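`CS(=O)(=O)/[CH:2]=[CH:4]/C.FC(F)(F)[C:5](=[O:6])[O:3][OH:7]>>CS(=O)(=O)[C@H:2]1[C@H:4](C)[O:7]1.FC(F)(F)[C:5]([OH:6])=[O:3]`

`C/[CH:4]=[CH:2]/C(F)(F)F.FC(F)(F)[C:5](=[O:6])[O:3][OH:7]>>C[C@H:4]1[C@H:2](C(F)(F)F)[O:7]1.FC(F)(F)[C:5]([OH:6])=[O:3]`

Each of the two reactions drawn here, read from left to right, is an epoxidation of an alkene by a peracid (the Prilezhaev reaction).

One thing differs between the two drawings: the group on C2, methylsulfonyl in the methylsulfonyl member and trifluoromethyl in the trifluoromethyl member. In the methylsulfonyl member, a sulfur atom bearing two oxo oxygens and a methyl group is bonded straight to C2; in the trifluoromethyl member, a carbon bearing three fluorines takes that place. Either way the group stands directly on a reacting atom, an alkene carbon that gains a bond to oxygen. C2 and C4 are the two alkene carbons, and C4 carries a methyl group in both members.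

The partner is the same peracid in both, trifluoroperacetic acid. Its C5 has a trifluoromethyl group of its own, the carbonyl oxygen O6 and the oxygen O3; O3 is bonded to O7, and O7 carries H7.

Three bonds form: C4-O7, C2-O7 and H7-O6. Two break: O7-H7 and O7-O3. C4-C2 drops to a single bond, O3-C5 rises to a double bond and C5-O6 drops to a single bond.

The products are an epoxide, a three-membered ring of C2, C4 and O7 that keeps the group on C2 and the methyl on C4, and trifluoroacetic acid, where O3 is the carbonyl oxygen on C5 and O6 carries the former H7.

No structure is optimised anew in the solvent model: the geometries are the gas-phase ones; the two barriers have one kind of zero: the separated molecules; the barriers are told in electronic energy, all of them at B3LYP-D3(BJ)/def2-SVP; at 1.0 kcal/mol or less a gap counts as too close to call.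

The methylsulfonyl member comes to a barrier of 8.4 kcal/mol in the gas phase, the trifluoromethyl member to one of 10.6 kcal/mol: the two lie 2.2 kcal/mol apart, and the methylsulfonyl member has the lower barrier.

The barriers in a conductor-like polarizable continuum model of toluene are 8.3 kcal/mol for the methylsulfonyl member and 9.1 kcal/mol for the trifluoromethyl member; with 0.8 kcal/mol between the two, the barriers are too close to call.

With the change of medium the methylsulfonyl member's barrier moves by -0.1 kcal/mol and the trifluoromethyl member's by -1.5 kcal/mol; the trifluoromethyl member's barrier less the methylsulfonyl member's makes a gap of +2.2 kcal/mol before the change and of +0.8 kcal/mol after, a move of 1.4 kcal/mol.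

With 549 pairs of 402 reactions of this class counted, a gap moves by 0.3 kcal/mol in the median where a barrier moves by 0.8 kcal/mol (sizes alone), and by 0.7 kcal/mol or less in eight pairs of ten; among the 388 pairs with a called gap in the gas phase the order is the same in the conductor-like model of toluene for 357, the other way round for none and too close to call for 31; the count holds this pair too.

Turning to a further pair of the class, the gap in the conductor-like model of toluene is usually found within 0.7 kcal/mol of the gap in the gas phase; the barriers themselves move at least twice as far: 0.8 kcal/mol in the median against 0.3 kcal/mol; these numbers leave aside how near the continuum model comes to the truth.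

This pair's own move of the gap, 1.4 kcal/mol, lies beyond the 0.7 kcal/mol of eight in ten; and the order that is called in the gas phase cannot be called in the conductor-like model of toluene.

How often such an estimate holds was counted on some computed cases of the class; for further cases it may hold less often.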